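`Br[C:1]([CH:7]=[CH2:5])=[CH2:8].FC(F)[CH:4]=[O:9]`

One group differs and nothing else: the group on C1 is bromo in one member and trimethylsilyl in the other. I write out the bromo reaction: `Br[C:1]([CH:7]=[CH2:5])=[CH2:8].FC(F)[CH:4]=[O:9]>>FC(F)[C@@H:4]1[CH2:5][CH:7]=[C:1](Br)[CH2:8][O:9]1`. The trimethylsilyl diene is `C[Si](C)(C)[C:1]([CH:7]=[CH2:5])=[CH2:8]`, and it meets the same partner, `O=CC(F)F`.

Now I read the drawing. Two bonds form: C5-C4 and C8-O9. A six-membered ring closes through C4, C5, C7, C1, C8 and O9. C1 stands in neither new bond. It is bonded directly to C8, and C8 gains the bond to O9. The varied group therefore sits next to an atom that gains a bond. C5 is reached from C1 through C7.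

That leaves me with clear questions. What does the swap do to the barrier? How do the two transition states compare at C8-O9, the new bond beside the group? How do they compare at C5-C4, at the other end of the diene? And where does each member's step end?

I start with the energy, and I fix its terms now. Unless something else is named, an energy here is an electronic energy at ωB97M-V/def2-TZVP on geometries from B3LYP-D3(BJ)/def2-SVP in the gas phase and a barrier is counted from the separated molecules. The members are compared by their exo transition states, and the endo ones are left out. The swap from one group to the other has a direct answer. From the bromo member to the trimethylsilyl member the barrier in electronic energy above the separated molecules at ωB97M-V/def2-TZVP//B3LYP-D3(BJ)/def2-SVP in the gas phase goes down by 3.2 kcal/mol, from 21.3 kcal/mol to 18.1 kcal/mol.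

Next I look inside each transition state. The bond orders are of Wiberg's kind, in the IAO basis and the charges are IAO charges, at B3LYP-D3(BJ)/def2-SVP. I begin at C8-O9, beside the group. Then I go to C5-C4. Then I check the charges on the four atoms that gain a new bond: C5, C8, C4 and O9. The two members are about the same in the C5-C4 distance, the C8-O9 distance, the charge on C5, the charge on C8, the charge on C4 and the charge on O9, all at the transition state.

Where on the path does each saddle point stand? The transition state is early in both members.

Now I go to the end of the step. C7-C1 rises to a double bond. C1-C8 drops to a single bond, and so does C5-C7. C4-O9 drops to a single bond as well. The group stays on C1 in each product. I set each product against its reactants. The reaction energy in electronic energy between the separate, relaxed molecules of the two sides at ωB97M-V/def2-TZVP//B3LYP-D3(BJ)/def2-SVP in the gas phase for the bromo member, -34.6 kcal/mol, is higher than that for the trimethylsilyl member, -36.3 kcal/mol.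

One more pair of barriers remains, taken from the geometry calculations. The barrier in electronic energy above the separated molecules at B3LYP-D3(BJ)/def2-SVP in the gas phase for the trimethylsilyl member, 11.1 kcal/mol, is lower than that for the bromo member, 14.4 kcal/mol.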